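What could the forecaster see? Only the drawn structures, the bonds that change, and what was asked. No geometry, no energy, no bond order. I start from the same place.

The whole step is `N#C/[CH:6]=[CH:8]\[CH:4]=[CH2:2].O=C[CH:3]=[CH2:7]>>N#C[C@H:6]1[CH:8]=[CH:4][CH2:2][CH2:7][C@@H:3]1C=O`. To fix the names: partner A is `[CH2:2]=[CH:4]/[CH:8]=[CH:6]\C#N`, which bears C2, C4, C6 and C8, and partner B is `[CH2:7]=[CH:3]C=O`, which bears C3 and C7. I read off the drawing. The cyano group sits on C6. The aldehyde group sits on C3. C2 and C7 are plain methylene ends. C2-C7 forms and C6-C3 forms, and a six-membered ring appears in the product. C4-C8 rises to a double bond. C2-C4, C8-C6 and C7-C3 each drop to a single bond.

Now the reasoning from the structures alone. The forecaster reasoned that both molecules carry groups that pull electrons away. It reasoned that the electronic match should therefore be poor. The barrier was expected to lie above that of an unsubstituted diene with the same kind of alkene. The forecaster thought that the cyano group would drain the diene of the density it would otherwise hand over. On the bonds, the forecaster argued that the two should be unequal. The bond between the two substituted carbons was expected to trail and to be long at the saddle point. The bond between the two unsubstituted ends was expected to be further along, at an ordinary partly formed distance. The forecaster judged that the reaction should release much energy, and it pictured long bonds and a diene not yet much bent. From that it concluded that the saddle point would come early.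

I turn to the optimised saddle point, bond by bond. The reacting atoms form a ring of six there, endo, with the aldehyde carbonyl s-cis to the reacting double bond beside it. The bond between the methylene ends comes out as C2-C7 at 1.98 Å at the transition state. The forecast of 2.17 Å for C2-C7 is 0.19 Å longer than the calculated value. The other bond, between the carbons that carry the groups, appears as C6-C3 at 2.71 Å. On this distance, the forecast of 2.48 Å for C6-C3 is 0.23 Å shorter than the calculated value.

How far along is the saddle point? I need bond orders for that, and a convention: charges are IAO charges and bond orders are Wiberg bond orders in the IAO basis, at B3LYP-D3(BJ)/def2-SVP. Bond by bond, C2-C7 has covered 50% of the way to its product bond order at the transition state, and C6-C3 has covered 18% of the way to its product bond order. Over both, the two forming bonds have made 34% of their change in bond order on average. As to its place on the path, the blind forecast that the transition state would be early holds: the saddle point is early.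

The height remains. The convention, said once: what follows is electronic energy at ωB97M-V/def2-TZVP on geometries from B3LYP-D3(BJ)/def2-SVP in the gas phase wherever nothing else is named, with each barrier counted from the separated molecules. The end of the path is given by a reaction energy in electronic energy between the separate, relaxed molecules of the two sides at ωB97M-V/def2-TZVP//B3LYP-D3(BJ)/def2-SVP in the gas phase that comes to -42.3 kcal/mol. For the climb the calculation finds a barrier of 18.6 kcal/mol in electronic energy above the separated molecules at ωB97M-V/def2-TZVP//B3LYP-D3(BJ)/def2-SVP in the gas phase. Set against this value, the blind forecast of 22.0 kcal/mol for the barrier in electronic energy above the separated molecules at ωB97M-V/def2-TZVP//B3LYP-D3(BJ)/def2-SVP in the gas phase lies 3.4 kcal/mol over the calculated value.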